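What the forecaster could see was the pair of drawn structures, the list of bonds that change, and the method to be used; what it could not see was any energy, any length, any bond order. The reactant is `C=[C:4]([CH:6]=O)/[C:1](N)=[C:5](\C)O` and the product is `C=[C:4]=[C:1](N)[C:5](C)(O)[CH:6]=O`. In the reactant the formyl carbon C6 is attached to C4, C1 bears the amino group, and C5 bears a methyl and a hydroxyl group. In the product C6 is attached to C5. The bond C5-C6 forms and the bond C4-C6 breaks. The reacting atoms C4, C1, C5 and C6 make up a ring of four atoms at the transition state.

The forecaster pictured a migration of the formyl group through a bridged arrangement. It reasoned that C6 would be partly bonded to C4 and to C5 in that arrangement. The forecaster thought of the event as an attack of C5 on the carbonyl carbon, and it thought that the amino group on C1 would assist by pushing electron density toward C5. The forecaster argued that the tight four-membered arrangement should be costly, and that the loss of the extended conjugation should add to the cost. A barrier of considerable height was therefore expected. For the geometry, the forecaster expected both changing bonds to be stretched well beyond ordinary single-bond lengths, and it expected the forming bond to be slightly the longer of the two. The transition state was expected to be central.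

The geometry comes before the energy. At the saddle point the calculation gives lengths of 1.67 Å for C5-C6 and 1.70 Å for C4-C6 at the transition state. For reference, the calculation gives a C4-C6 distance of 1.49 Å at the reactant end of the path, and it gives a C5-C6 distance of 1.53 Å at the product end of the path. On how far the bonding has shifted, a convention is needed: by bond order is meant the Wiberg bond order in the IAO basis, by charge the IAO charge, at B3LYP-D3(BJ)/def2-SVP. With that convention, C5-C6 has made 78% of its change in bond order at the transition state, while C4-C6 has made 34% of its change in bond order. As for the two bonds jointly, on average the two forming and breaking bonds stand at 56% of their change in bond order. The course of the migration is simple in outline: the path has a single stage.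

For the energy a convention applies as well: energies are given in electronic energy at ωB97M-V/def2-TZVP//B3LYP-D3(BJ)/def2-SVP in the gas phase, unless something else is named, and a barrier is counted from the minimum at the reactant end of the path. The calculation gives a 44.8 kcal/mol barrier in electronic energy above the minimum at the reactant end of the path at ωB97M-V/def2-TZVP//B3LYP-D3(BJ)/def2-SVP in the gas phase. For the change from reactant to product it gives a reaction energy of 12.6 kcal/mol in electronic energy between the minima at the two ends of the path at ωB97M-V/def2-TZVP//B3LYP-D3(BJ)/def2-SVP in the gas phase.

The verdicts can now be taken item by item. On the barrier: the blind forecast of 39.0 kcal/mol for the barrier in electronic energy above the minimum at the reactant end of the path at ωB97M-V/def2-TZVP//B3LYP-D3(BJ)/def2-SVP in the gas phase came out 5.8 kcal/mol too low. On the forming bond: the blind forecast of 2.06 Å for C5-C6 at the transition state came out 0.39 Å too long. On the breaking bond: the forecast of 1.98 Å for C4-C6 came out 0.28 Å too long. On the position of the transition state: the blind forecast that the transition state would be central holds: the transition state is central.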